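`C1C[N+:3]([O-:4])=[CH:9]C1.C[C:8](C(F)(F)F)=[CH2:1]`

Ring to watch: five atoms, N3, O4, C8, C1 and C9, closed up by the two new bonds. The step as drawn: `C1C[N+:3]([O-:4])=[CH:9]C1.C[C:8](C(F)(F)F)=[CH2:1]>>C[C@@:8]1(C(F)(F)F)[O:4][N:3]2CCC[C@H:9]2[CH2:1]1`. The step drawn here, read from left to right, is a 1,3-dipolar cycloaddition of a nitrone to an alkene.

Reading the left side. `C1C[N+:3]([O-:4])=[CH:9]C1` is a five-membered ring with N3 in it, formally plus, carrying O4, formally minus, and double-bonded to C9. The other three ring atoms are unlabelled methylene carbons. `C[C:8](C(F)(F)F)=[CH2:1]` has C8 bearing a methyl group and a trifluoromethyl group, and C8 is double-bonded to the methylene end C1.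

Now the right side. `C[C@@:8]1(C(F)(F)F)[O:4][N:3]2CCC[C@H:9]2[CH2:1]1` has two rings of five atoms sharing the bond between N3 and C9. Two bonds form: C9-C1 and O4-C8. C9-N3 drops to a single bond, and C1-C8 drops to a single bond. C1 ends up as a methylene group between C8 and C9. C8 holds the methyl group, the trifluoromethyl group, O4 and C1. C9 holds a hydrogen, N3, C1 and a ring carbon. The calculation has the transition state endo, with the methyl group as the reference.

Conventions for what comes next: unless the sentence names something else, read every energy as electronic energy at B3LYP-D3(BJ)/def2-SVP in the gas phase and every barrier as measured from the complex of the two partners. Also, the bond orders are of Wiberg's kind, in the IAO basis.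

Now the path itself, from the reactant end. Take the two forming bonds, C9-C1 and O4-C8: once 25% of the stretch of the path in which the bonds change lies behind, the electronic energy at B3LYP-D3(BJ)/def2-SVP in the gas phase has come to 8.6 kcal/mol above the complex of the two partners; C9-C1 measures 2.40 Å (bond order 0.17), O4-C8 measures 2.32 Å (0.14).

Where does the transition state lie? The transition state comes at 46% of the stretch of the path in which the bonds change.

What do C9-C1 and O4-C8 look like there? Once 46% of the stretch of the path in which the bonds change lies behind, the electronic energy at B3LYP-D3(BJ)/def2-SVP in the gas phase has come to 12.5 kcal/mol above the complex of the two partners; C9-C1 measures 2.11 Å (bond order 0.44), O4-C8 measures 2.11 Å (0.33).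

How high is the climb? The calculation finds a barrier that comes to 12.5 kcal/mol in electronic energy above the complex of the two partners at B3LYP-D3(BJ)/def2-SVP in the gas phase. Beside it stands a barrier that comes to 15.6 kcal/mol in electronic energy above the complex of the two partners at ωB97M-V/def2-TZVP//B3LYP-D3(BJ)/def2-SVP in the gas phase.

How far have the bond changes come at that saddle point? Judged by how far the bond changes have come at the transition state, 39% on average (under 40% early, over 60% late), the transition state is early; the per cent of the stretch says where it lies on the way, which is another measure. The path has a single stage.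

What do C9-C1 and O4-C8 look like near the close of the stretch? Once 96% of the stretch of the path in which the bonds change lies behind, the electronic energy at B3LYP-D3(BJ)/def2-SVP in the gas phase has come to 16.1 kcal/mol below the complex of the two partners; C9-C1 measures 1.58 Å (bond order 0.96), O4-C8 measures 1.54 Å (0.87).

From the point at 96% of that stretch the energy has 7.5 kcal/mol yet to fall to the minimum at the product end of the path. For the step as a whole, the calculation has a reaction energy that comes to -23.6 kcal/mol in electronic energy between the minima at the two ends of the path at B3LYP-D3(BJ)/def2-SVP in the gas phase.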